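`CCC[C:3]1=[CH:5][CH2:7]N(C(C)=O)[CH2:1]1`

A: The acetyl group sits on the ring nitrogen, and that nitrogen joins C1 and C7, the two ring carbons that lose H1 and H7. The propyl group sits on C3, next to C1. The double bond lies between C3 and C5. Drawn with labels, the step is `CCC[C:3]1=[CH:5][CH2:7]N(C(C)=O)[CH2:1]1>>CCC[c:3]1[cH:5][cH:7]n(C(C)=O)[cH:1]1.[H][H]`. As drawn, from left to right, this step is a loss of dihydrogen from a five-membered ring (a 1,4-elimination across the ring).

B: Which bonds change as drawn?

A: C1-H1 and H7-C7 break, and H7-H1 forms.

B: What would one expect from the structures alone?

A: The forecaster pictured one cyclic transition state with C1-H1 and H7-C7 both stretching. The forecaster reasoned that H1 and H7 would have to come within bonding distance with both bonds to carbon largely broken. The forecaster judged such a thermal step to be difficult. The acetyl group was thought to weaken the nitrogen as a donor. The forecaster reasoned that the five-membered ring would hold C1 and C7 close together.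

B: And the energy of the whole step?

A: The forecaster reasoned that forming the pyrrole ring would drive the step. C1-H1 and H7-C7 would be traded for the single H7-H1 bond, and the acetyl group was thought to dilute the gain. The forecaster concluded that the step would be uphill in bare electronic energy.

B: Now the calculation. How high is the barrier?

A: Unless something else is named, an energy here is an electronic energy at ωB97M-V/def2-TZVP on geometries from B3LYP-D3(BJ)/def2-SVP in the gas phase and a barrier is counted from the reactant at its lowest located minimum. The calculation finds a barrier of 61.1 kcal/mol at ωB97M-V/def2-TZVP//B3LYP-D3(BJ)/def2-SVP in the gas phase, in electronic energy, above the reactant at its lowest located minimum. The blind forecast of 43.0 kcal/mol for the barrier in electronic energy above the reactant at its lowest located minimum at ωB97M-V/def2-TZVP//B3LYP-D3(BJ)/def2-SVP in the gas phase came out 18.1 kcal/mol too low.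

B: That is bare electronic energy. What comes with zero-point energy?

A: With zero-point energy the step has a barrier of 56.1 kcal/mol at ωB97M-V/def2-TZVP//B3LYP-D3(BJ)/def2-SVP in the gas phase, in electronic energy with zero-point energy, above the reactant at its lowest located minimum. Enthalpy gives a barrier of 55.7 kcal/mol at ωB97M-V/def2-TZVP//B3LYP-D3(BJ)/def2-SVP in the gas phase, in enthalpy, above the reactant at its lowest located minimum.

B: And free energy?

A: The harmonic treatment gives a barrier of 56.5 kcal/mol at ωB97M-V/def2-TZVP//B3LYP-D3(BJ)/def2-SVP in the gas phase, in free energy (harmonic, 1 atm), above the reactant at its lowest located minimum.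

B: What is the treatment of low modes after Grimme?

A: It places each vibration's entropy between that of a harmonic oscillator and that of a free rotor, the softer the vibration the closer to the rotor, while zero-point energy and enthalpy stay harmonic.

B: And its barrier?

A: That treatment yields a barrier of 56.4 kcal/mol at ωB97M-V/def2-TZVP//B3LYP-D3(BJ)/def2-SVP in the gas phase, in free energy (low modes after Grimme, 1 atm), above the reactant at its lowest located minimum.

B: What of the standard state?

A: The harmonic free energy at the other standard state comes to a barrier of 56.5 kcal/mol at ωB97M-V/def2-TZVP//B3LYP-D3(BJ)/def2-SVP in the gas phase, in free energy (harmonic, 1 M), above the reactant at its lowest located minimum. With the low modes treated after Grimme, the step has a barrier of 56.4 kcal/mol at ωB97M-V/def2-TZVP//B3LYP-D3(BJ)/def2-SVP in the gas phase, in free energy (low modes after Grimme, 1 M), above the reactant at its lowest located minimum.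

B: From where is all this counted? Is there a second zero?

A: The barriers so far start at the reactant's lowest minimum. The path offers a second start, and there the step has a barrier of 61.1 kcal/mol at ωB97M-V/def2-TZVP//B3LYP-D3(BJ)/def2-SVP in the gas phase, in electronic energy, above the minimum at the reactant end of the path.

B: Where does the step lead?

A: The path ends at a reaction energy of 17.3 kcal/mol at ωB97M-V/def2-TZVP//B3LYP-D3(BJ)/def2-SVP in the gas phase, in electronic energy, between the minima at the two ends of the path. The calculation also has a reaction energy of 15.9 kcal/mol at B3LYP-D3(BJ)/def2-SVP in the gas phase, in electronic energy, between the minima at the two ends of the path. The step shows a reaction energy of 18.0 kcal/mol at ωB97M-V/def2-TZVP//B3LYP-D3(BJ)/def2-SVP in the gas phase, in electronic energy, between the separate, relaxed molecules of the two sides. The blind forecast of 6.0 kcal/mol for the reaction energy in electronic energy between the separate, relaxed molecules of the two sides at ωB97M-V/def2-TZVP//B3LYP-D3(BJ)/def2-SVP in the gas phase came out 12.0 kcal/mol too low.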